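What could the forecaster see, and what was hidden? It saw the two drawn structures, the reactant `C[C:6](C)([C:4](=O)O)[CH:2]=[C:3]=N` and the product `[H]/N=[C:3](\[C:4](=O)O)[CH:2]=[C:6](C)C`, together with the bonds that change. It saw no energy, no length and no bond order from any calculation.

What do the drawings alone say? In the reactant the acid carbon C4 is bonded to C6, which also carries two methyl groups and C2. In the product C4 is bonded to C3, the carbon that bears the nitrogen. So C4-C6 breaks and C4-C3 forms. The reacting atoms C4, C6, C2 and C3 make a ring of four atoms at the transition state.

What had to be guessed? The height of the barrier, the two lengths at the saddle point, and the position of the transition state. The forecaster reasoned that a four-membered arrangement would cost energy. It reasoned that a carbonyl carbon should migrate more easily than a plain alkyl group, since its pi system could take up density from the breaking bond and help make the new one. The forecaster judged the carbon next to nitrogen to be electrophilic and thought that the nitrogen could hold developing negative character. On the barrier it expected the cost of the small ring to be partly offset by the help of the carbonyl group. The forecaster thought the product would be clearly more stable than the reactant, and it expected both partial bonds to be long, with the forming one a little longer than the breaking one. For the position, the forecaster concluded that the transition state would be central.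

What does the saddle point look like? The calculation gives lengths of 2.25 Å for C4-C6 and 2.08 Å for C4-C3 at the transition state. Lengths alone say nothing on how much bonding remains, and that question needs a definition: by bond order is meant the Wiberg bond order in the IAO basis, by charge the IAO charge, at B3LYP-D3(BJ)/def2-SVP on the data set's geometries. With that in hand the calculation gives a bond order of 0.32 for C4-C6 at the transition state and a bond order of 0.39 for C4-C3. On the share of each change: C4-C6 has made 66% of its change in bond order, and C4-C3 has made 41% of its change in bond order. On the pair: on average the two forming and breaking bonds stand at 54% of their change in bond order. The two other ring bonds have values too: the calculation gives a bond order of 1.51 for C3-C2 and a bond order of 1.26 for C6-C2.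

How high is the saddle point? Before any energy a convention has to be fixed: unless something else is named, an energy here is an electronic energy at B3LYP-D3/TZVP in the gas phase, and a barrier is counted from the reactant as the data set optimised it on its own. The energies are the RGD1 data set's own, at B3LYP-D3/TZVP; the set assigned the saddle point to this reaction with a trained classifier and reports no path followed from it at a DFT level; bond orders and charges are ours, at B3LYP-D3(BJ)/def2-SVP on the data set's geometries. The data set lists this step in the opposite direction: the side told here as the reactant is the one that it lists as the product, and the barrier told here is counted from the data set's own energies of the saddle point and of that side. The calculation gives a barrier in electronic energy at B3LYP-D3/TZVP in the gas phase (above the reactant as the data set optimised it on its own) that comes to 72.7 kcal/mol. What separates the two sides? The calculation gives a -5.0 kcal/mol reaction energy in electronic energy at B3LYP-D3/TZVP in the gas phase (between the molecules of the two sides, each as the data set optimised it on its own). For the way back it gives a 77.7 kcal/mol reverse barrier in electronic energy at B3LYP-D3/TZVP in the gas phase (above the product as the data set optimised it on its own).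

Now the verdicts, item by item. On the barrier: the blind forecast of 34.0 kcal/mol for the barrier in electronic energy at B3LYP-D3/TZVP in the gas phase (above the reactant as the data set optimised it on its own) lies 38.7 kcal/mol under the calculated value. On the breaking bond: the blind forecast of 2.00 Å for C4-C6 at the transition state is 0.25 Å shorter than the calculated value. On the forming bond: the forecast of 2.10 Å for C4-C3 is 0.02 Å longer than the calculated value and counts as a hit. On the position of the saddle point: the blind forecast that the transition state would be central holds: this is a central transition state.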